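The groups on the reacting atoms can be read straight off the drawing: `C1CC[CH:1]=[N+:3]([O-:6])C1.FC(F)(F)[C:4]#[N:5]>>FC(F)(F)[C:4]1=[N:5][C@H:1]2CCCC[N:3]2[O:6]1`. The step drawn here, read from left to right, is a 1,3-dipolar cycloaddition of a nitrone to a nitrile. On the left stands a six-membered ring of five carbons and one nitrogen. Its N3 carries a formal positive charge and is double-bonded to C1, and O6, with a formal negative charge, sits on N3 outside the ring. C1 carries one hydrogen and is joined to a ring methylene; another ring methylene sits on N3. The partner is trifluoroacetonitrile: C4 carries a trifluoromethyl group and is triple-bonded to N5, which has no other substituent. On the right stands a single bicyclic molecule with no formal charges, in which a new five-membered ring of C1, N5, C4, O6 and N3 shares the C1-N3 edge with the six-membered ring. Two bonds are new: C1-N5 forms and O6-C4 forms. No bond is gone as drawn: C1-N3 drops to a single bond, and N5-C4 is triple on the left and double on the right. C1 now carries hydrogen, N3, N5 and a ring methylene, and is drawn as a stereocentre of one configuration. One set of geometries, optimised at B3LYP-D3(BJ)/def2-SVP, serves both levels; electronic energies in the gas phase are used throughout; by reaction energy is meant the difference between the separate, relaxed molecules of the two sides. This step's reaction energy is -33.3 kcal/mol at B3LYP-D3(BJ)/def2-SVP and -26.5 kcal/mol at B3LYP-D3(BJ)/def2-TZVP: the reaction energy shifts by +6.8 kcal/mol. In this class, with 67 steps counted, shifts run from +6.0 kcal/mol to +8.2 kcal/mol in eight cases of ten, with a median of +7.3 kcal/mol; among those counted, this step lies inside that span. For a further step of this class, add 7.3 kcal/mol to the value at B3LYP-D3(BJ)/def2-SVP, and the result estimates its reaction energy at B3LYP-D3(BJ)/def2-TZVP, give or take 1.3 kcal/mol, that span's farthest reach from its median; it is the shift's spread that the margin measures: how near either level comes to the true value is another matter. Worked on this step, -33.3 kcal/mol plus 7.3 kcal/mol makes -26.0 kcal/mol; at B3LYP-D3(BJ)/def2-TZVP the calculation gives -26.5 kcal/mol, a gap of 0.5 kcal/mol, inside the margin.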